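In `C/[N+:9]([O-:3])=[CH:4]/C#N.CC(C)N(C)[C:8]#[N:1]>>CC(C)N(C)[C:8]1=[N:1][C@H:4](C#N)[N:9](C)[O:3]1` two new bonds have to be made, C4-N1 and O3-C8. No bond is drawn as broken outright: what gives way in each molecule is a multiple bond. C4-N9 drops to a single bond, and N1-C8 drops from a triple to a double bond. C4 carries a hydrogen and a cyano group, N9 carries a methyl group and O3, and C8 bears an amino nitrogen with a methyl and an isopropyl group. The drawing holds two cyano groups. The one on C4 stays as it is, and the one made of C8 and N1 is the one that reacts. In the product O3, C8, N1, C4 and N9 make up a five-membered ring.

The step drawn here, read from left to right, is a 1,3-dipolar cycloaddition of a nitrone to a cyano group.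

Between the two sides lies a saddle point at which the reacting atoms form a ring of five atoms. The saddle point and the minima on both sides were optimised at B3LYP-D3(BJ)/def2-SVP, and each further level is a single point on those structures. How high is the barrier at the level of the geometry? What reaction energy goes with it? And how far do these numbers differ when another level is applied to the same structures?

What follows is electronic energy at B3LYP-D3(BJ)/def2-SVP in the gas phase, with each barrier counted from the separated molecules, wherever nothing else is named. For the path to the ring, the calculation gives a 9.8 kcal/mol barrier above the separated molecules, in electronic energy at B3LYP-D3(BJ)/def2-SVP in the gas phase. The ring product comes out with a -31.0 kcal/mol reaction energy between the separate, relaxed molecules of the two sides, in electronic energy at B3LYP-D3(BJ)/def2-SVP in the gas phase.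

A first set of single points on the same structures yields an 11.3 kcal/mol barrier above the separated molecules, in electronic energy at M06-2X/6-31G(d)//B3LYP-D3(BJ)/def2-SVP in the gas phase. For the ring product they yield a -39.0 kcal/mol reaction energy between the separate, relaxed molecules of the two sides, in electronic energy at M06-2X/6-31G(d)//B3LYP-D3(BJ)/def2-SVP in the gas phase. Set against the level of the geometry, the difference in the barrier is plain: from B3LYP-D3(BJ)/def2-SVP to M06-2X/6-31G(d)//B3LYP-D3(BJ)/def2-SVP the barrier, counted from the separated molecules, rises by 1.5 kcal/mol; both barriers are in electronic energy in the gas phase.

A second set of single points on those structures yields an 8.5 kcal/mol barrier above the separated molecules, in electronic energy at PBE0-D3(BJ)/def2-SVP//B3LYP-D3(BJ)/def2-SVP in the gas phase. The ring product stands at a -39.0 kcal/mol reaction energy between the separate, relaxed molecules of the two sides, in electronic energy at PBE0-D3(BJ)/def2-SVP//B3LYP-D3(BJ)/def2-SVP in the gas phase. Against the level of the geometry once more, from B3LYP-D3(BJ)/def2-SVP to PBE0-D3(BJ)/def2-SVP//B3LYP-D3(BJ)/def2-SVP the barrier, counted from the separated molecules, falls by 1.3 kcal/mol; both barriers are in electronic energy in the gas phase. Outside that comparison, for steps of this kind the more reliable ωB97M-V/def2-TZVP puts the reaction energy about 4 kcal/mol higher than M06-2X/6-31G(d) does, which would make it about -35 kcal/mol for this step.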